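`CC(=O)/[CH:1]=[N+:9](/C)[O-:2].CC/[CH:3]=[CH:5]/C=O`

Note to self, so I can redo this from the structures alone. The ring to hold on to has five atoms: C1, N9 and O2 from one partner, C3 and C5 from the other. The reaction as drawn: `CC(=O)/[CH:1]=[N+:9](/C)[O-:2].CC/[CH:3]=[CH:5]/C=O>>CC[C@H:3]1[O:2][N:9](C)[C@H:1](C(C)=O)[C@@H:5]1C=O`.

As drawn, from left to right, this step is a 1,3-dipolar cycloaddition of a nitrone to an alkene.

Start on the left. C1 carries an acetyl group and one hydrogen and is double-bonded to N9. N9 carries a methyl group and O2, with a formal positive charge on N9 and a formal negative charge on O2. In the other partner C3 carries an ethyl group, C5 carries a formyl group, and a double bond joins C3 and C5. Read across the arrow, two bonds form: C1-C5 and O2-C3. C1-N9 drops to a single bond. C5-C3 drops to a single bond. Walking round the drawn product ring gives O2, N9, C1, C5, C3 and back to O2. The acetyl group stays on C1, the formyl group on C5, the ethyl group on C3 and the methyl group on N9. The transition state on this path is the exo one, with formyl as the reference group.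

Two things to settle from here: how high the path climbs, and where the transition state lies on it. Conventions for the numbers: here the level is B3LYP-D3(BJ)/def2-SVP in the gas phase, energies are told in electronic energy and a barrier is measured from the complex of the two partners, save where something else is named. By bond order is meant the Wiberg bond order in the IAO basis.

Where do C1 and C5 stand, and O2 and C3, partway up the climb? 25% of the way along the stretch of the path in which the bonds change, the electronic energy at B3LYP-D3(BJ)/def2-SVP in the gas phase lies 9.1 kcal/mol above the complex of the two partners; C1-C5 measures 2.68 Å (bond order 0.09), O2-C3 measures 2.23 Å (0.17).

Where does the transition state lie? Early or late is judged here by the bond orders: on average the two forming bonds have come 41% of their way at the transition state (early under 40%, late over 60%), which makes it central; the place on the way, in per cent of the stretch, is a second measure. As for that second measure, 53% of the stretch of the path in which the bonds change lies before the transition state.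

And how high is it? The calculation gives a 14.0 kcal/mol barrier at B3LYP-D3(BJ)/def2-SVP in the gas phase, in electronic energy, above the complex of the two partners. Beside it stands a 16.0 kcal/mol barrier at ωB97M-V/def2-TZVP//B3LYP-D3(BJ)/def2-SVP in the gas phase, in electronic energy, above the complex of the two partners. The path runs in one stage.

What do the same two pairs of atoms, C1 with C5 and O2 with C3, look like on the way down? 74% of the way along the stretch of the path in which the bonds change, the electronic energy at B3LYP-D3(BJ)/def2-SVP in the gas phase lies 7.8 kcal/mol above the complex of the two partners; C1-C5 measures 2.09 Å (bond order 0.56), O2-C3 measures 1.63 Å (0.75).

At 74% of that stretch the path is not yet at its end: the energy there lies 24.7 kcal/mol above the minimum at the product end of the path. The step as a whole carries a -16.9 kcal/mol reaction energy at B3LYP-D3(BJ)/def2-SVP in the gas phase, in electronic energy, between the minima at the two ends of the path.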